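Start with the drawing: `C[N:8]1[C:7](=[O:4])[C:3](=O)[CH:1]=[C:2]1C(F)F>>C/[N:8]=[C:2](\C(F)F)[CH:1]=[C:3]=O.[C-:7]#[O+:4]`. The reactant is a five-membered ring. N8 carries the methyl group, and its neighbour C2 carries the difluoromethyl group. C7 holds O4 as a carbonyl group, and next to it C3 is a second carbonyl carbon. C1 bears a hydrogen and is double-bonded to C2. You can see that N8-C7 and C7-C3 break, and C7 leaves with O4 as carbon monoxide. N8-C2 rises to a double bond, C3-C1 rises to a double bond, and C1-C2 drops to a single bond.

As drawn, from left to right, this step is a loss of carbon monoxide from a pyrrole-2,3-dione to an imidoylketene.

What would you say from these structures alone? The forecaster reasoned that cleaving the amide bond would be costly. The forecaster judged that the ketene would bring no special stabilization. The triple bond of free carbon monoxide, the new imine double bond and the conjugated chain should stand against those losses. The forecaster concluded that the electronic balance would be mildly uphill. The forecaster pictured both ring bonds of C7 breaking in one concerted motion. It expected gentle heating to be enough for that departure.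

Now, how high is the barrier? What follows is electronic energy at ωB97M-V/def2-TZVP on geometries from B3LYP-D3(BJ)/def2-SVP in the gas phase wherever nothing else is named, with each barrier counted from the reactant at its lowest located minimum. The calculation gives a 43.3 kcal/mol barrier in electronic energy above the reactant at its lowest located minimum at ωB97M-V/def2-TZVP//B3LYP-D3(BJ)/def2-SVP in the gas phase. The blind forecast of 30.0 kcal/mol for the barrier in electronic energy above the reactant at its lowest located minimum at ωB97M-V/def2-TZVP//B3LYP-D3(BJ)/def2-SVP in the gas phase was 13.3 kcal/mol too low.

Is that the only number you can quote for this saddle point? Bring in zero-point energy and you reach a 39.7 kcal/mol barrier in electronic energy with zero-point energy above the reactant at its lowest located minimum at ωB97M-V/def2-TZVP//B3LYP-D3(BJ)/def2-SVP in the gas phase. Move on to enthalpy, and you read a 40.5 kcal/mol barrier in enthalpy above the reactant at its lowest located minimum at ωB97M-V/def2-TZVP//B3LYP-D3(BJ)/def2-SVP in the gas phase.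

The free energy of activation is the difference in free energy between the saddle point and the reactant, the quantity that enters the rate of a step.

The harmonic treatment yields a 38.0 kcal/mol barrier in free energy (harmonic, 1 atm) above the reactant at its lowest located minimum at ωB97M-V/def2-TZVP//B3LYP-D3(BJ)/def2-SVP in the gas phase. Change the standard state and you have a 38.0 kcal/mol barrier in free energy (harmonic, 1 M) above the reactant at its lowest located minimum at ωB97M-V/def2-TZVP//B3LYP-D3(BJ)/def2-SVP in the gas phase. Now take the low modes: here you find a 38.6 kcal/mol barrier in free energy (low modes after Grimme, 1 atm) above the reactant at its lowest located minimum at ωB97M-V/def2-TZVP//B3LYP-D3(BJ)/def2-SVP in the gas phase. With the standard state changed once again, the step has a 38.6 kcal/mol barrier in free energy (low modes after Grimme, 1 M) above the reactant at its lowest located minimum at ωB97M-V/def2-TZVP//B3LYP-D3(BJ)/def2-SVP in the gas phase.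

From where do you count? Up to now every count began at the reactant in its lowest minimum. The minimum at the reactant end of the path is a starting point of its own, and from there you find a 42.5 kcal/mol barrier in electronic energy above the minimum at the reactant end of the path at ωB97M-V/def2-TZVP//B3LYP-D3(BJ)/def2-SVP in the gas phase.

And where does the step lead? The path ends with a reaction energy in electronic energy between the minima at the two ends of the path at B3LYP-D3(BJ)/def2-SVP in the gas phase that comes to 35.1 kcal/mol. The step has a reaction energy in electronic energy between the minima at the two ends of the path at ωB97M-V/def2-TZVP//B3LYP-D3(BJ)/def2-SVP in the gas phase that comes to 26.8 kcal/mol. The calculation also shows a reaction energy in electronic energy between the separate, relaxed molecules of the two sides at ωB97M-V/def2-TZVP//B3LYP-D3(BJ)/def2-SVP in the gas phase that comes to 29.8 kcal/mol. The blind forecast of 8.0 kcal/mol for the reaction energy in electronic energy between the separate, relaxed molecules of the two sides at ωB97M-V/def2-TZVP//B3LYP-D3(BJ)/def2-SVP in the gas phase was 21.8 kcal/mol too low.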